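Student: For the step `CN[C:8](=O)[C:6](=[O:2])[CH2:9]O>>[O+:2]#[C-:6].CN[C:8](=O)[CH2:9]O`, what has to happen to the bonds, and how far does its barrier depend on the kind of calculation?

Tutor: C9-C8 has to be made, and C9-C6 and C8-C6 have to be broken. A carbon-carbon bond forms, two carbon-carbon bonds break and a carbon-oxygen double bond becomes a triple bond: this pattern the step shares with the other members of its class, steps that start from one molecule, all from two public data sets, all recomputed alike. In the steps of one class the same bonds change and the same ones share an atom; the members have at most 10 non-hydrogen atoms. The reactant, `CN[C:8](=O)[C:6](=[O:2])[CH2:9]O`, is an open chain with three carbons at its core. C8 at one end is an amide carbon: it bears a carbonyl oxygen and the nitrogen of a methylamino group. C6 in the middle is a ketone carbon, double-bonded to O2 and singly bonded to C8 and to C9. C9 at the other end is a methylene carbon that bears a hydroxyl group. C6 departs with O2 as carbon monoxide, `[C-:6]#[O+:2]`, drawn with a triple bond between the two atoms, a negative formal charge on C6 and a positive one on O2. The other product, `CN[C:8](=O)[CH2:9]O`, has C8 and C9 joined directly by the new bond, an amide carbon next to a methylene carbon. At the saddle point C6, C8 and C9 form a ring of three atoms, with O2 outside it.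

Barriers from the minimum at the reactant end of the path, in electronic energy, in the gas phase, on geometries optimised at B3LYP-D3(BJ)/def2-SVP. This step's barrier reads 69.0 kcal/mol at B3LYP-D3(BJ)/def2-SVP and 71.6 kcal/mol at ωB97M-V/def2-TZVP, a move by +2.6 kcal/mol. The class's own record, 37 steps computed alike: a median move of +1.0 kcal/mol, eight of ten from -2.5 kcal/mol to +5.0 kcal/mol: this step lies inside that span. The class moves by +1.0 kcal/mol in the median, by less than its allowance; on a single step the median may help or not; the barrier at ωB97M-V/def2-TZVP of a next step computed alike is estimated by its barrier at B3LYP-D3(BJ)/def2-SVP with the class's median added, give or take 4.0 kcal/mol: eight of ten or more of the counted steps lay inside. This step itself: 69.0 kcal/mol at B3LYP-D3(BJ)/def2-SVP against 71.6 kcal/mol at ωB97M-V/def2-TZVP, 2.6 kcal/mol apart; with the median added 70.0 kcal/mol, 1.6 kcal/mol apart: within the allowance. This step is one of the 37 steps counted.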